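`C[C:8](O)([C:3](=O)O)[C:4](CO)=[O:2]`

For the bonds to be made and broken, C3-O2 and C8-C3, read the labels on this reaction: `C[C:8](O)([C:3](=O)O)[C:4](CO)=[O:2]>>C/[C:8](O)=[C:4](/CO)[O:2][C:3](=O)O`. A carbon-oxygen bond forms, a carbon-carbon bond breaks, a carbon-carbon single bond becomes a double bond and a carbon-oxygen double bond becomes a single bond: this step and the other members of its class, steps that start from one molecule, taken from two public data sets and computed anew, share this pattern of bonds. For the class it counts which bonds change and which of them share an atom, nothing else in the molecule; no member has more than 10 non-hydrogen atoms.

The starting material is a small open-chain molecule of five carbons, and it has a ketone and a carboxylic acid separated by a single carbon of its chain. C8 is the carbon at the centre of the drawing. It has four neighbours and bears no hydrogen: a methyl group, a hydroxyl group, the acid carbon C3 and the ketone carbon C4. C3 bears a carbonyl oxygen and a hydroxyl group. C4 bears the ketone oxygen O2 and a hydroxymethyl group. C3 and O2 share no bond in this molecule: the path between them runs through C8 and C4.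

Reactant and product are isomers, with one molecule on each side of the arrow. C8-C3 breaks, and C3-O2 forms in the same step. C4-O2 drops to a single bond, and C8-C4 rises to a double bond. At the saddle point the reacting atoms C3, O2, C4 and C8 form a ring of four atoms.

What is new in the product is a carbon-carbon double bond and an ester link through O2. C8 now bears the methyl and hydroxyl groups on that double bond, C4 bears the hydroxymethyl group and O2, and C3 is bonded to three oxygens and to no carbon, as a half ester of carbonic acid.

One level throughout, B3LYP-D3(BJ)/def2-SVP, geometries and harmonic frequencies included; 298.15 K, an ideal gas at 1 atm; in this class one molecule passes through the saddle point; each barrier is taken from the minimum at the reactant end of the path. Zero-point energy, thermal enthalpy and entropy all change on the way up; the first two changes, and minus the temperature times the third, make the electronic barrier a free energy of activation. This step's barrier: 72.1 kcal/mol in electronic energy, 70.4 kcal/mol in free energy; the correction is -1.7 kcal/mol. 244 of this class's steps give a median correction of -1.8 kcal/mol; their middle four fifths span -3.2 kcal/mol to -0.4 kcal/mol; the step told here lies inside that range. Taking 1.8 kcal/mol off the electronic barrier of each of these steps gave the one in free energy to within 1.4 kcal/mol in at least four cases in five: the margin to keep. Tried on this step: 72.1 kcal/mol with 1.8 kcal/mol taken off comes to 70.3 kcal/mol; the calculation gives 70.4 kcal/mol: 0.1 kcal/mol off, inside the margin.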